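How far along its path does the saddle point of this step lie, and does this step go with the others of its class?

At the reactant end of the path, before any bond has started to change, there are two separate molecules, and the whole step reads `c1ccc(O[C:2]([CH:9]=[C:3]=[O:7])=[O:10])cc1.[CH:8]#[CH:4]>>c1ccc(O[c:2]2[cH:9][c:3](=[O:7])[cH:4][cH:8][o:10]2)cc1`. The step drawn here, read from left to right, is a [4+2] cycloaddition of an alpha-oxoketene with an alkyne to a 4H-pyran-4-one.

Let us go through the partners atom by atom. One partner is `c1ccc(O[C:2]([CH:9]=[C:3]=[O:7])=[O:10])cc1`. Its backbone runs O10, C2, C9, C3, O7: O10 is double-bonded to C2, C2 is single-bonded to C9, C9 is double-bonded to C3, and C3 is double-bonded to O7. C3 is the central carbon of the ketene unit, with a double bond on each side and no hydrogen. C2 carries the phenoxy group through a single bond to that group's oxygen, and C2 with O10 is the carbonyl of an ester group. C9 carries one hydrogen and stands between the ester carbon C2 and the ketene carbon C3. The phenyl ring takes part in none of the bonds that change.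

The other partner is the alkyne `[CH:8]#[CH:4]`. C8 is triple-bonded to C4, each of the two carbons carries one hydrogen, and nothing else stands on either of them.

Now look at what has to happen between these atoms. The unit O10, C2, C9, C3 has O10 and C3 as its two ends, and the alkyne offers its two carbons to them. Two bonds form: O10-C8 joins the carbonyl oxygen to one alkyne carbon, and C3-C4 joins the ketene carbon to the other. No bond breaks. The bonds already present change their drawn order instead: O10-C2 drops to a single bond, C2-C9 rises to a double bond, C9-C3 drops to a single bond, and C8-C4 drops to a double bond. O7 stays attached to C3.

The product is `c1ccc(O[c:2]2[cH:9][c:3](=[O:7])[cH:4][cH:8][o:10]2)cc1`. Its ring has six members: O10, C2, C9, C3, C4 and C8. O10 is now the ring oxygen between C2 and C8. C2 still carries the phenoxy group, C9 still carries its hydrogen, C3 carries O7 outside the ring, and C4 and C8 each keep their hydrogen.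

How far a bond has come means the share that it has made of its change in Wiberg bond order between the path's two ends; energies are electronic, at B3LYP-D3(BJ)/def2-SVP, in the gas phase, counted from the complex of the two partners. The step has a barrier of 21.1 kcal/mol and a reaction energy of -46.4 kcal/mol. At the saddle point O10-C8 measures 2.18 Å (bond order 0.19) and C3-C4 measures 2.06 Å (bond order 0.35). The 244 steps of its class, computed alike, have a median of 24% for how far the two forming bonds have come at the saddle point, and eight of ten lie between 15% and 27%; here it is 25% on the mean: this step lies inside that span. Cut in two at their median reaction energy, -58.4 kcal/mol, these steps part so: the more downhill half has its saddle points at a median of 23%, the other half at 25%: in this class the bonds have come less far at the saddle points of the more downhill steps; this step is of the less downhill half. Its class beside two others computed alike, in the order of their median reaction energies; each gives that median and the median of how far the bonds have come at the saddle points: this step's own class, 244 steps: -58.4 kcal/mol, 24%; 153 steps of the kind a hetero-Diels-Alder reaction of a heterodiene with an alkene: -28.7 kcal/mol, 36%; 73 steps of the kind a selenoxide syn elimination: -6.7 kcal/mol, 46%. Over the steps of this step's class the bond in O10-C8's place is the further along at the saddle point in 0 of every 100, the one in C3-C4's place in 67; in 33 the two are level or no call can be made; in this step C3-C4 is the further along. Eight of ten or more of the steps of this step's class keep within 9 points of its median; allow for as much on a next step of the class; less far the more downhill that next step is. On the same geometries the more reliable ωB97M-V/def2-TZVP gives this step a barrier of 28.1 kcal/mol and a reaction energy of -41.3 kcal/mol. At ωB97M-V/def2-TZVP the median reaction energy for this step's class would be about -54 kcal/mol in place of -58.4 kcal/mol.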